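I write the drawing down before anything else: `CC(C)(C)OC(=O)[C:6]#[C:3][CH2:4][O:7][S:1]C>>CC(C)(C)OC(=O)[C:6]([S@@:1](C)=[O:7])=[C:3]=[CH2:4]`.

The step drawn here, read from left to right, is a [2,3]-sigmatropic rearrangement of a propargylic sulfenate to an allenyl sulfoxide.

The forecaster's first thought on seeing these structures was that the lone pair on S1 would add across the alkyne to C6. I stop there and check the drawing. On the left, S1 carries a methyl group and is joined to O7. O7 is joined to C4, a methylene end, and C4 is joined to the alkyne carbon C3. The other alkyne carbon, C6, bears the ester group. On the right, S1 sits on C6 and keeps O7. So C6-S1 forms and C4-O7 breaks. C6-C3 drops to a double bond. C3-C4 rises to a double bond, and O7-S1 rises to a double bond as well. I have the bookkeeping, and I go back to the forecaster.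

The forecaster pictured one cyclic transition state holding S1, O7, C4, C3 and C6. It reasoned that all the reorganisation would happen in one motion. The forecaster argued that the ester group would pull electron density out of C6 and make that carbon receptive to sulfur, a mistaken premise, since the ester makes the far alkyne carbon, C3, the electrophilic one. It expected the methyl on S1 to be too small to hinder the approach. The forecaster judged that the primary C4-O7 bond would be easy to stretch. It reasoned that the forming allene would take up the slack. The forecaster expected the new sulfur-oxygen double bond to make the step strongly downhill. From that driving force it inferred that the transition state should resemble the reactant. It concluded that the transition state would be early, with C4-O7 stretched only in part and C6-S1 still long. The forecaster guessed one figure for the barrier and one length for each of those two bonds.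

Now I turn to the calculation, and I take the height of the step. Here the level is ωB97M-V/def2-TZVP//B3LYP-D3(BJ)/def2-SVP in the gas phase, energies are told in free energy (low modes after Grimme, 1 M) and a barrier is measured from the reactant at its lowest located minimum, save where something else is named.

The climb comes out as a barrier that comes to 12.5 kcal/mol above the reactant at its lowest located minimum, in free energy (low modes after Grimme, 1 M) at ωB97M-V/def2-TZVP//B3LYP-D3(BJ)/def2-SVP in the gas phase.

The blind forecast of 17.0 kcal/mol for the barrier in free energy (low modes after Grimme, 1 M) above the reactant at its lowest located minimum at ωB97M-V/def2-TZVP//B3LYP-D3(BJ)/def2-SVP in the gas phase turned out 4.5 kcal/mol too high.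

I note the other end of the step too, and next comes a -8.4 kcal/mol reaction energy between the reactant and the product, each at its lowest located minimum, in free energy (low modes after Grimme, 1 M) at ωB97M-V/def2-TZVP//B3LYP-D3(BJ)/def2-SVP in the gas phase.

Geometry is my next stop, and I begin with the bond that breaks. It starts out as C4-O7 at 1.42 Å at the reactant end of the path. The optimised saddle point then has C4-O7 at 1.77 Å at the transition state.

The forecast of 1.95 Å for C4-O7 turned out 0.18 Å too long.

I move to the bond that forms. Its target is C6-S1 at 1.86 Å at the product end of the path. The calculated structure on the way there has C6-S1 at 1.99 Å at the transition state.

The forecast of 2.45 Å for C6-S1 turned out 0.46 Å too long.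

Lengths are settled, and I want the electrons next. Charges are IAO charges and bond orders are Wiberg bond orders in the IAO basis, at B3LYP-D3(BJ)/def2-SVP.

I pair the two bonds I have followed, and I get C6-S1 with a bond order of 0.66 at the transition state and C4-O7 with a bond order of 0.56. Around the ring I also read C3-C4 with a bond order of 1.38, O7-S1 with a bond order of 1.05 and C6-C3 with a bond order of 2.00.

Sulfur comes next, with a charge of 0.32 e on S1 at the reactant end of the path set beside a charge of 0.85 e on S1 at the transition state. For its oxygen partner I set a charge of -0.49 e on O7 at the reactant end of the path beside a charge of -0.65 e on O7 at the transition state.

How far has each bond come? For the new bond, C6-S1 has covered 84% of the way to its product bond order. For the old one, C4-O7 has covered 42% of the way to its product bond order. I put the pair side by side: at the transition state, C4-O7 is less advanced than C6-S1. Then I take the mean, and the two forming and breaking bonds have made 63% of their change in bond order on average at the transition state.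

The blind forecast that the transition state would be early does not hold: the transition state is late.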